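`c1ccc(-c2cn[c:7]([N:5]=[N+:4]=[N-:6])[n:8]c2)cc1>>c1ccc(-c2cn[c:7]3[n:5][n:4][n:6][n:8]3c2)cc1`

`FC(F)(F)c1cn[c:7]([N:5]=[N+:4]=[N-:6])[n:8]c1>>FC(F)(F)c1cn[c:7]2[n:5][n:4][n:6][n:8]2c1`

One class holds both reactions shown: taken from left to right as drawn, either one is an azide-tetrazole ring closure.

The phenyl member and the trifluoromethyl member share the same working end. On the left-hand side of each stands a pyrimidine ring carrying an open azide chain on C7: C7 is bonded to N5, N5 to N4, N4 to N6, and N6 is the free end of the chain. As drawn, N4 has a formal plus charge and N6 a formal minus charge. N8 is the ring nitrogen next to C7, and it has just its two ring bonds. On the right-hand side of each stands one neutral molecule with two fused rings: a new five-membered ring of C7, N5, N4, N6 and N8 is fused to the six-membered ring at C7 and N8. The new ring holds four nitrogens and one carbon. The right-hand side has one bond that the left-hand side lacks: N8-N6 forms. C7-N5 gains double-bond character. No bond between labelled atoms is lost, and the formal charges of the azide are gone. The one change from member to member is the group on the ring carbon opposite C7: a benzene ring joined through one of its carbons in the phenyl member, and a carbon bearing three fluorines in the trifluoromethyl member. On both sides of each reaction, a single ring carbon lies between that substituted carbon and N8. The group sits on no atom whose bonds change, and next to none.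

A reaction energy is, for both members, the difference between the reactant and the product, each at its lowest located minimum, left-hand side subtracted from right-hand side; the reaction energies compared are electronic ones, from the single level B3LYP-D3(BJ)/def2-SVP; in the solvent model no structure is relaxed again: reactants and products stand as optimised in the gas phase; a difference of 1.0 kcal/mol or less is too close to call; above that, the lower reaction energy is the more negative or less positive one.

In the gas phase the phenyl member shows a reaction energy of 6.1 kcal/mol, the trifluoromethyl member one of 7.7 kcal/mol; the difference comes to 1.6 kcal/mol, and the lower value belongs to the phenyl member.

The phenyl member's reaction energy in a conductor-like polarizable continuum model of acetonitrile amounts to 0.0 kcal/mol, the trifluoromethyl member's to 1.9 kcal/mol; the difference comes to 1.9 kcal/mol, and the lower value belongs to the phenyl member.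

On paper, the trifluoromethyl member's reaction forwards and the phenyl member's backwards add up to an exchange, whose energy is the trifluoromethyl member's reaction energy less the phenyl member's.

As the medium changes, the phenyl member's reaction energy shifts by -6.1 kcal/mol, the trifluoromethyl member's by -5.8 kcal/mol; that takes the difference from +1.6 kcal/mol to +1.9 kcal/mol: a change of 0.3 kcal/mol.

From 176 reactions of this class 217 pairs were formed and counted: the median sizes are 5.8 kcal/mol for the shift of a reaction energy and 0.4 kcal/mol for the change of a difference; in eight pairs out of ten the change stays at 0.7 kcal/mol or less; a lower member can be named in the gas phase in 57 pairs: in the conductor-like model of acetonitrile the same member is lower in 43, the other in none, and the call is too close in 14; that count includes this pair.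

On a further pair from this class, estimate the difference in the conductor-like model of acetonitrile by the one in the gas phase; eight times out of ten the two lie within 0.7 kcal/mol; in 43 of the 57 ranked pairs the lower member stays the same; single reaction energies are shifted at least twice as much, 5.8 kcal/mol against 0.4 kcal/mol in the median; the accuracy of the continuum model is not what these counts test.

In this pair the difference changes by 0.3 kcal/mol, within the rule's 0.7 kcal/mol; the ranking is the same both times: the phenyl member lies lower in the gas phase and in the conductor-like model of acetonitrile.

How often such an estimate holds was counted on some computed cases of the class; for further cases it may hold less often.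

B3LYP-D3(BJ)/def2-SVP puts the gas-phase reaction energies too high: on the same geometries ωB97M-V/def2-TZVP gives +0.7 kcal/mol for the phenyl member and +2.5 kcal/mol for the trifluoromethyl member. In acetonitrile that makes -3.3 kcal/mol for the trifluoromethyl member, which is downhill, not uphill.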